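Question: by what path does `CCC(=O)[C@H:4]1[CH2:2][C:9](=O)[O:1]1` split into `CCC(=O)C=O` and `C=C=O`, and where on that path does its transition state lie?

The drawn reactant is a four-membered ring of O1, C9, C2 and C4. C9 is the ring carbonyl carbon and bears an oxygen outside the ring. O1 is the ring oxygen, bonded to both C9 and C4. C2 is a methylene group between C9 and C4. C4 carries one hydrogen and a propanoyl group, so the ketone carbonyl of that side chain stands next to a reacting atom.

Comparing the two sides of the reaction fixes the bonds that change. C2-C4 breaks and O1-C9 breaks, so the ring opens at two opposite edges. C4-O1 rises to a double bond and becomes the aldehyde group of the first product, with the propanoyl group still on C4. C2-C9 rises to a double bond and becomes the ketene, with the outer oxygen still on C9.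

The forecaster expected a single transition state, so the ring bonds should go in one stage. The forecaster reasoned that O1-C9 would be comparatively weak and that the carbonyl on C9 would assist its cleavage. It argued that C2-C4 should give way only once O1-C9 had loosened, so O1-C9 should stretch first. The transition state should then lie late on the path, with O1-C9 largely broken and C2-C4 only partly stretched. The forecaster thought that the propanoyl group on C4 would conjugate with the forming aldehyde and lower the barrier somewhat. It guessed a figure for the barrier with that in mind.

Now the path itself, from the reactant end to the product end. Energies come next, and energies are given in electronic energy at B3LYP-D3(BJ)/def2-SVP in the gas phase, unless something else is named, and a barrier is counted from the minimum at the reactant end of the path. Likewise, bond orders are Wiberg bond orders in the IAO basis.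

What do the two ring bonds C2-C4 and O1-C9 look like on the climb? At 50% of the stretch of the path in which the bonds change the electronic energy at B3LYP-D3(BJ)/def2-SVP in the gas phase is 51.6 kcal/mol above the minimum at the reactant end of the path, with C2-C4 at 2.17 Å (bond order 0.48), O1-C9 at 1.70 Å (0.57).

The top of the climb comes next: the transition state comes at 60% of the stretch of the path in which the bonds change. The energy at that top gives a barrier in electronic energy above the minimum at the reactant end of the path at B3LYP-D3(BJ)/def2-SVP in the gas phase that comes to 53.8 kcal/mol. Beside it stands a barrier in electronic energy above the minimum at the reactant end of the path at ωB97M-V/def2-TZVP//B3LYP-D3(BJ)/def2-SVP in the gas phase that comes to 59.1 kcal/mol. For the height of this climb, the blind forecast of 45.0 kcal/mol for the barrier in electronic energy above the minimum at the reactant end of the path at B3LYP-D3(BJ)/def2-SVP in the gas phase came out 8.8 kcal/mol too low. As to where the saddle point stands, the blind forecast that the transition state would be late holds: judged by how far the bond changes have come, the transition state is late.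

Beyond the saddle point, what do C2-C4 and O1-C9 look like on the way toward the products? At 76% of the stretch of the path in which the bonds change the electronic energy at B3LYP-D3(BJ)/def2-SVP in the gas phase is 50.3 kcal/mol above the minimum at the reactant end of the path, with C2-C4 at 2.37 Å (bond order 0.16), O1-C9 at 1.99 Å (0.21). On both sides of the saddle point C2-C4 is further broken than O1-C9, so the guess of a transition state with O1-C9 largely broken and C2-C4 only partly stretched does not hold.

Do the two ring bonds change one after the other, or in a single movement? C2-C4 reaches half of its change at 49% of the stretch of the path in which the bonds change, and O1-C9 reaches half of its change at 53% of that stretch. On the sequence of these two bonds, the blind forecast that O1-C9 would change before C2-C4 along the path has the numbers leaning against it: they put C2-C4 ahead, though not by enough on every measure for a firm call. The forecast that the path would run in one stage holds: along the path the bonds change in one stage.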